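The case is best approached from the position of a forecaster who had the structures, the bonds that change, the level of theory, the medium and the question asked, and who had no number of the calculation. The step as drawn is `CC(C)O[C:9]1=[CH:3][C@@H:5]([B:4]2OCCO2)[CH:2]=[CH:8]1>>CC(C)O[C:9]1=[CH:8][C@H:2]([B:4]2OCCO2)[CH:5]=[CH:3]1`. As drawn, from left to right, this step is a [1,5]-sigmatropic shift of a boryl group around a cyclopentadiene ring. The two sides of this step are mirror images of one molecule, which a drawing without stereo marks does not show: the step is degenerate.

Read from the drawing, the ring has five carbons: C9, C3, C5, C2 and C8. C9 bears the isopropoxy group through its oxygen. C5 bears the boron atom B4, which is itself part of a five-membered ring with two oxygens and two carbons. In the product B4 stands on C2, the ring neighbour of C5. B4-C5 breaks and B4-C2 forms. C5-C3 rises to a double bond and C8-C9 rises to a double bond, while C2-C8 drops to a single bond and C9-C3 drops to a single bond. The open matters are the height of the barrier, the lengths of the two boron-carbon bonds at the saddle point, and the position of that saddle point between reactant and product.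

The forecaster reasoned that the two ends of the step should lie level in energy because no new functional group would appear. It concluded from that symmetry that the transition state should sit squarely between the two minima. The forecaster pictured a bridged arrangement with the boron roughly equidistant from C2 and C5. Both partial bonds should be stretched beyond a normal single bond and should stay in bonding contact. For the barrier, the forecaster argued from two opposing effects. It reasoned that the two oxygens on boron would donate into the empty boron orbital and would blunt its acidity. The forecaster thought that this should raise the barrier relative to a boron with alkyl groups. It expected the isopropoxy group on C9 to enrich the diene in electrons and to stabilise any positive charge developing in the ring. That effect should pull the barrier back down. The forecaster concluded with a figure for the barrier, a common length for the two partial bonds and a central position along the path.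

Now to the calculation. Throughout what follows, energies are given in electronic energy at ωB97M-V/def2-TZVP//B3LYP-D3(BJ)/def2-SVP in the gas phase and a barrier is counted from the reactant at its lowest located minimum, unless something else is named. The step as a whole carries a reaction energy of 0.0 kcal/mol in electronic energy between the reactant and the product, each at its lowest located minimum at ωB97M-V/def2-TZVP//B3LYP-D3(BJ)/def2-SVP in the gas phase. For the passage over the saddle point the calculation finds a barrier that comes to 16.2 kcal/mol in electronic energy above the reactant at its lowest located minimum at ωB97M-V/def2-TZVP//B3LYP-D3(BJ)/def2-SVP in the gas phase. The blind forecast of 23.0 kcal/mol for the barrier in electronic energy above the reactant at its lowest located minimum at ωB97M-V/def2-TZVP//B3LYP-D3(BJ)/def2-SVP in the gas phase proved 6.8 kcal/mol too high.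

The geometry comes next, beginning with the bond that breaks, where the optimised structures have a B4-C5 distance of 1.58 Å at the reactant end of the path and a B4-C5 distance of 1.79 Å at the transition state. The forecast of 1.90 Å for B4-C5 proved 0.11 Å too long, which counts as a hit. The forming bond is reached from the product side, which has a B4-C2 distance of 1.58 Å at the product end of the path, and the saddle point shows a B4-C2 distance of 1.75 Å at the transition state. The forecast of 1.90 Å for B4-C2 proved 0.15 Å too long, which counts as a hit. B4-C2 at the transition state, 1.75 Å, is shorter than B4-C5, 1.79 Å.

Distances give way to bonding at this point: the bond orders are of Wiberg's kind, in the IAO basis and the charges are IAO charges, at B3LYP-D3(BJ)/def2-SVP. The saddle point has a B4-C2 bond order of 0.55 at the transition state and a B4-C5 bond order of 0.49. Within the ring the saddle point has a C5-C3 bond order of 1.30 and a C8-C9 bond order of 1.39. Alongside these stand a C2-C8 bond order of 1.27 and a C9-C3 bond order of 1.37. Among the atoms involved, the calculation has B4 with a charge of 0.50 e at the reactant end of the path, next to B4 with a charge of 0.49 e at the transition state. The carbon that gives up the boron appears as C5 with a charge of -0.25 e at the reactant end of the path, beside C5 with a charge of -0.19 e at the transition state. The carbon that receives it appears as C2 with a charge of -0.13 e at the reactant end of the path, beside C2 with a charge of -0.20 e at the transition state.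

The remaining question is how far the bonds have come. B4-C2 has covered 59% of the way to its product bond order, and B4-C5 has covered 49% of the way to its product bond order. On average the two forming and breaking bonds stand at 54% of their change in bond order. Along the path the bonds change in one stage. The blind forecast that the transition state would be central holds: the saddle point is central.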